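How does the step `C[C:9](=[O:8])/[CH:7]=[CH:2]/C(F)(F)F.CO/[CH:1]=[CH:4]/C>>CO[C@H:1]1[O:8][C:9](C)=[CH:7][C@H:2](C(F)(F)F)[C@@H:4]1C` run, which bonds change, and how high is its barrier?

In `C[C:9](=[O:8])/[CH:7]=[CH:2]/C(F)(F)F`, C2 carries the trifluoromethyl group and is double-bonded to C7; C7 is bonded to C9, which bears a methyl group and the carbonyl oxygen O8. In `C/[CH:4]=[CH:1]/OC`, C1 carries the methoxy group and is double-bonded to C4, which bears a methyl group. Two bonds form, C2-C4 and O8-C1. C2-C7 drops to a single bond, C9-O8 drops to a single bond, C4-C1 drops to a single bond, and C7-C9 rises to a double bond. The drawn product `CO[C@H:1]1[O:8][C:9](C)=[CH:7][C@H:2](C(F)(F)F)[C@@H:4]1C` has a ring of six atoms: C1, O8, C9, C7, C2 and C4.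

The step drawn here, read from left to right, is a hetero-Diels-Alder reaction of a heterodiene with an alkene. The group on the alkene carbon without the donor sits under the heterodiene's two inner atoms, and the donor group on the alkene points away from them.

From these structures the forecaster reasoned that the trifluoromethyl group would make C2 the strongly electrophilic end of the heterodiene. It reasoned that the methoxy group would make C4 the nucleophilic carbon of the alkene. The forecaster concluded that C2-C4 would therefore change before O8-C1 along the path. It thought oxygen a poor partner for early bond formation, and it expected the O8-C1 distance to lag. The forecaster expected a single transition state with no intermediate, and it expected the path to run in one stage. The forecaster pictured a transition state with a well-formed C2-C4 bond and a long O8-C1 bond, and it concluded that this point would be central on the path. The forecaster reasoned that the two partners were well matched electronically, and it guessed a barrier above the complex from that.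

Now the path. Unless the sentence names something else, read every energy as electronic energy at B3LYP-D3(BJ)/def2-SVP in the gas phase and every barrier as measured from the complex of the two partners. By bond order is meant the Wiberg bond order in the IAO basis.

The atoms to look at are C2, C4, O8 and C1: 2% into the stretch of the path in which the bonds change, the electronic energy at B3LYP-D3(BJ)/def2-SVP in the gas phase stands at 6.3 kcal/mol above the complex of the two partners; C2-C4 is 2.63 Å long (bond order 0.08), O8-C1 is 2.66 Å long (0.04).

Where does the transition state lie? 41% of the stretch of the path in which the bonds change lies before the transition state. Again C2, C4, O8 and C1 are the atoms to look at: 41% into the stretch of the path in which the bonds change, the electronic energy at B3LYP-D3(BJ)/def2-SVP in the gas phase stands at 14.6 kcal/mol above the complex of the two partners; C2-C4 is 2.03 Å long (bond order 0.48), O8-C1 is 2.34 Å long (0.18).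

Now the place of this saddle point on the path: the blind forecast that the transition state would be central does not hold: early or late is judged here by the bond orders: on average the two forming bonds have come 34% of their way at the transition state (early under 40%, late over 60%), which makes it early; the place on the way, in per cent of the stretch, is a second measure.

Do C2-C4 and O8-C1 change together or one after the other? The blind forecast that C2-C4 would change before O8-C1 along the path holds: along the path O8-C1 lags behind C2-C4. Bond by bond, C2-C4 is half changed at 42% of the stretch of the path in which the bonds change, and O8-C1 is half changed at 67% of that stretch.

As for the shape of the path, the blind forecast that the path would run in one stage holds: the path has a single stage.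

How high is the barrier? The calculation gives a 19.7 kcal/mol barrier at ωB97M-V/def2-TZVP//B3LYP-D3(BJ)/def2-SVP in the gas phase, in electronic energy, above the complex of the two partners. Beside it stands a 14.6 kcal/mol barrier at B3LYP-D3(BJ)/def2-SVP in the gas phase, in electronic energy, above the complex of the two partners. The blind forecast of 14.0 kcal/mol for the barrier in electronic energy above the complex of the two partners at B3LYP-D3(BJ)/def2-SVP in the gas phase came out 0.6 kcal/mol too low, which counts as a hit.

The path goes on beyond the point at 41% of the stretch of the path in which the bonds change: the energy there is still 45.9 kcal/mol above the minimum at the product end of the path. The step as a whole has a reaction energy of -31.3 kcal/mol at B3LYP-D3(BJ)/def2-SVP in the gas phase, in electronic energy, between the minima at the two ends of the path.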